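In `C[C@@:3]1(C(F)F)[CH:5]=[CH:2][O:8]1>>C/[C:3](C(F)F)=[CH:5]/[CH:2]=[O:8]`, the ring carbon C3 carries a methyl group and a difluoromethyl group and is bonded to O8 and to C5; C5 and C2 each hold one hydrogen and share the double bond of the ring, and C2 is bonded to O8. The drawn reactant is a four-membered ring of three carbons and one oxygen. As drawn, from left to right, this step is a four-electron ring opening of a 2H-oxete. Of the ring bonds, O8-C3 breaks. C5-C3 rises to a double bond, O8-C2 rises to a double bond, and C2-C5 drops to a single bond. The open product thus has an aldehyde end at C2, and the methyl and difluoromethyl groups stay on C3, now a carbon of the new double bond.

How long is O8-C3 at the saddle point, and how far have the other three bonds moved by then? Does the charge on O8 or on C3 change as that bond opens? Do the bonds change in one stretch of the path or in separate stages?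

The charges are IAO charges and the bond orders are of Wiberg's kind, in the IAO basis, at B3LYP-D3(BJ)/def2-SVP. The optimised reactant has O8-C3 measuring 1.48 Å at the reactant end of the path. The transition state has O8-C3 measuring 2.02 Å at the transition state, and there the calculation places an O8-C3 bond order of 0.46. The three remaining bonds stand at an O8-C2 bond order of 1.39, a C5-C3 bond order of 1.22 and a C2-C5 bond order of 1.51. O8-C3 has made 52% of its change in bond order. For the two atoms of the breaking bond, the reactant has O8 with a charge of -0.37 e at the reactant end of the path and C3 with a charge of 0.22 e. The transition state has O8 with a charge of -0.44 e at the transition state and C3 with a charge of 0.22 e. Where does this point lie between the two ends of the path? The transition state is central. Along the path the bonds change in one stage.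

How high is the climb to this point? Unless something else is named, an energy here is an enthalpy at ωB97M-V/def2-TZVP on geometries from B3LYP-D3(BJ)/def2-SVP in the gas phase, and a barrier is counted from the minimum at the reactant end of the path. The calculation finds a 26.0 kcal/mol barrier in enthalpy above the minimum at the reactant end of the path at ωB97M-V/def2-TZVP//B3LYP-D3(BJ)/def2-SVP in the gas phase. Where does the step end? It closes with a reaction energy of -19.3 kcal/mol in enthalpy between the minima at the two ends of the path at ωB97M-V/def2-TZVP//B3LYP-D3(BJ)/def2-SVP in the gas phase.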